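A student asks: in `O=[C:3]([CH:5]=[N+:4]=[N-:1])[CH2:6]COC(F)(F)F>>[N:1]#[N:4].O=[C:3]=[CH:5][CH2:6]COC(F)(F)F`, how high is the climb, and what does the saddle point look like?

Let us begin with what the forecaster could see, and what it could not. It had the structures, the list of bonds that change, the level and the medium, and it had no number of the calculation. So read the structures as it could. In the reactant, C3 carries the carbonyl oxygen and is joined to two carbons, C5 and C6. C5 bears a hydrogen and the diazo unit, N4 and N1, and C6 is a methylene group at the head of a chain that ends in the trifluoromethoxy group. On the product side, N4 and N1 have left as dinitrogen. C5-N4 breaks, C6-C3 breaks, and a new bond, C6-C5, forms, which moves the chain from C3 to C5. C3-C5 rises to a double bond, N4-N1 rises to a triple bond, and C3 keeps its oxygen.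

As drawn, from left to right, this step is a Wolff rearrangement.

From here the forecaster reasoned its way to a barrier. It reasoned that conjugation between the carbonyl group and the diazo unit would steady the reactant, and that nitrogen loss would sacrifice part of it, so the barrier should be raised. A primary alkyl carbon should be a modest migrator and should do little to ease the shift. The forecaster judged the trifluoromethoxy group too remote to change the picture. It expected a barrier that a thermal rearrangement would clear on heating.

For the saddle point, the forecaster expected nitrogen to be largely detached, with C5-N4 stretched accordingly. It expected the new C6-C5 bond to be only partly formed at that point. Loss of dinitrogen should release a great deal of energy and should push the transition state early. The reorganisation of the carbon framework should keep it from being very early, and the forecaster concluded that it would be central.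

Now let us go to the calculation, one item at a time. For what follows, energies are given in electronic energy at ωB97M-V/def2-TZVP//B3LYP-D3(BJ)/def2-SVP in the gas phase, unless something else is named, and a barrier is counted from the minimum at the reactant end of the path. For the step from end to end, the calculation has a reaction energy of -33.6 kcal/mol in electronic energy between the minima at the two ends of the path at ωB97M-V/def2-TZVP//B3LYP-D3(BJ)/def2-SVP in the gas phase.

Now to the climb you asked about. The barrier in electronic energy above the minimum at the reactant end of the path in the gas phase, always with the saddle point and the minima on both sides as optimised at B3LYP-D3(BJ)/def2-SVP, comes to 44.9 kcal/mol at B3LYP-D3(BJ)/def2-SVP, 37.9 kcal/mol at M06-2X/6-311+G(d,p), 38.8 kcal/mol at M06-2X/def2-TZVP, 39.2 kcal/mol at ωB97X-D/6-311+G(d,p) and 34.7 kcal/mol at ωB97M-V/def2-TZVP. The blind forecast of 28.0 kcal/mol for the barrier in electronic energy above the minimum at the reactant end of the path at ωB97M-V/def2-TZVP//B3LYP-D3(BJ)/def2-SVP in the gas phase was 6.7 kcal/mol too low.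

Next comes the geometry, and we start with the bond to the leaving nitrogen. The optimised structures have C5-N4 measuring 1.31 Å at the reactant end of the path and C5-N4 measuring 2.21 Å at the transition state. The forecast of 2.05 Å for C5-N4 was 0.16 Å too short.

Now look at the bond that C6 is making. At the saddle point the structure has C6-C5 measuring 2.21 Å, on the way to C6-C5 measuring 1.51 Å at the product end of the path. The blind forecast of 2.15 Å for C6-C5 at the transition state was 0.06 Å too short, which counts as a hit.

The bond that C6 gives up completes the set of distances, with C6-C3 measuring 1.52 Å at the reactant end of the path and C6-C3 measuring 1.60 Å at the transition state.

Distances alone leave open how far each bond has come, and for that we need another measure. Here the bond orders are of Wiberg's kind, in the IAO basis and the charges are IAO charges, at B3LYP-D3(BJ)/def2-SVP. The saddle point carries a bond order of 0.19 for C6-C5 at the transition state, a bond order of 0.79 for C6-C3 and a bond order of 0.20 for C5-N4. The two remaining bonds on the list show a bond order of 1.37 for C3-C5 and a bond order of 2.96 for N4-N1.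

The charges on the atoms at the breaking bond can be read in pairs. On the nitrogen side we have N4 with a charge of 0.26 e at the reactant end of the path and N4 with a charge of 0.05 e at the transition state. On the carbon side we have C5 with a charge of -0.30 e at the reactant end of the path and C5 with a charge of -0.22 e at the transition state.

Now put the bonds in sequence. Along the path the bonds change in one stage. Along the path C5-N4 changes before C6-C5, and along the path C5-N4 changes before C6-C3. At the transition state, C6-C5 is less advanced than C5-N4, and C5-N4 is further along than C6-C3 at the transition state.

As percentages of the whole change, C5-N4 stands at 85% of its change in bond order at the transition state. For the new bond, C6-C5 stands at 19% of its change in bond order. For the bond to C3, C6-C3 stands at 19% of its change in bond order. On average the three forming and breaking bonds stand at 41% of their change in bond order. The blind forecast that the transition state would be central holds: the saddle point is central.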